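`FC(F)(F)/[CH:3]=[CH:9]/[CH:1]=[CH2:2].CCC(=O)[C:7](C)=[CH2:6]`

What is the barrier of the step below, and what value does it take in each kind of energy that can be quoted for one and the same saddle point?

The bonds change in a ring of six atoms: C2, C1, C9, C3, C7 and C6. The reaction as drawn is `FC(F)(F)/[CH:3]=[CH:9]/[CH:1]=[CH2:2].CCC(=O)[C:7](C)=[CH2:6]>>CCC(=O)[C@:7]1(C)[C@H:3](C(F)(F)F)[CH:9]=[CH:1][CH2:2][CH2:6]1`. The step drawn here, read from left to right, is a Diels-Alder reaction. The chain C2, C1, C9, C3 carries the trifluoromethyl group on C3. C7 carries a methyl group and the propanoyl group, and C6 is its methylene end. Two bonds form, C2-C6 and C3-C7. C1-C9 rises to a double bond, while C2-C1, C9-C3 and C6-C7 each drop to a single bond. The transition state is endo, and in it the carbonyl of the propanoyl group is s-cis to the reacting C6-C7 double bond.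

How high is this saddle point above the two separate molecules? What happens to that height on the way from bare electronic energy to zero-point energy, enthalpy and free energy? What do the treatment of low modes and the standard state do to it? And where does the step lead?

What follows is electronic energy at ωB97M-V/def2-TZVP on geometries from B3LYP-D3(BJ)/def2-SVP in the gas phase, with each barrier counted from the separated molecules, wherever nothing else is named. The ladder starts with a barrier of 18.2 kcal/mol above the separated molecules, in electronic energy at ωB97M-V/def2-TZVP//B3LYP-D3(BJ)/def2-SVP in the gas phase. Zero-point energy is the vibrational energy that a molecule keeps even in its lowest vibrational state. With that term included, the step has a barrier of 20.1 kcal/mol above the separated molecules, in electronic energy with zero-point energy at ωB97M-V/def2-TZVP//B3LYP-D3(BJ)/def2-SVP in the gas phase. Enthalpy is the next kind, and here the calculation arrives at a barrier of 19.3 kcal/mol above the separated molecules, in enthalpy at ωB97M-V/def2-TZVP//B3LYP-D3(BJ)/def2-SVP in the gas phase. Free energy comes next, with a barrier of 34.4 kcal/mol above the separated molecules, in free energy (harmonic, 1 atm) at ωB97M-V/def2-TZVP//B3LYP-D3(BJ)/def2-SVP in the gas phase. A different treatment of the low modes leads to a barrier of 34.9 kcal/mol above the separated molecules, in free energy (low modes after Grimme, 1 atm) at ωB97M-V/def2-TZVP//B3LYP-D3(BJ)/def2-SVP in the gas phase.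

Last comes the standard state. The harmonic treatment now has a barrier of 32.5 kcal/mol above the separated molecules, in free energy (harmonic, 1 M) at ωB97M-V/def2-TZVP//B3LYP-D3(BJ)/def2-SVP in the gas phase. The treatment of low modes now has a barrier of 33.0 kcal/mol above the separated molecules, in free energy (low modes after Grimme, 1 M) at ωB97M-V/def2-TZVP//B3LYP-D3(BJ)/def2-SVP in the gas phase.

That leaves the end of the path. The step has a reaction energy that comes to -33.7 kcal/mol between the minima at the two ends of the path, in electronic energy at ωB97M-V/def2-TZVP//B3LYP-D3(BJ)/def2-SVP in the gas phase. The path also has a reaction energy that comes to -30.3 kcal/mol between the minima at the two ends of the path, in electronic energy at B3LYP-D3(BJ)/def2-SVP in the gas phase.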